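The methyl member is `C[c:6]1[cH:9][cH:7]oc(=O)[cH:1]1.FC(F)(F)[C:3]#[CH:2]>>C[C:6]1=[CH:9][C@H:7]2OC(=O)[C@@H:1]1[C:3](C(F)(F)F)=[CH:2]2` and the trifluoromethyl member is `O=c1o[cH:7][cH:9][c:6](C(F)(F)F)[cH:1]1.FC(F)(F)[C:3]#[CH:2]>>O=C1O[C@H:7]2[CH:9]=[C:6](C(F)(F)F)[C@@H:1]1[C:3](C(F)(F)F)=[CH:2]2`. Taken from left to right as drawn, the one reaction is a Diels-Alder reaction of a 2-pyrone with an alkyne and so is the other.

One group separates the two: on C6 of the pyrone the methyl member carries a methyl group, the trifluoromethyl member a trifluoromethyl group. Each left-hand side holds two molecules, that pyrone and the same alkyne, whose C3 bears a trifluoromethyl group of its own and whose C2 bears a hydrogen. The pyrone is a six-membered ring of five carbons and one oxygen, with a carbonyl group beside the ring oxygen. Read from the carbonyl carbon, the ring runs through C1, C6, C9 and C7 back to the oxygen. Each right-hand side is one bicyclic molecule. In both members two bonds form, C1-C3 and C7-C2, and no bond of the left-hand side is gone outright. C1-C6 drops to a single bond, C9-C7 drops to a single bond, and C6-C9 rises to a double bond. C3-C2, triple on the left, is a double bond on the right. C1 and C7 are the bridgeheads of the product, joined by the C6-C9 unit, by the C3-C2 unit, and by the carbonyl carbon with the ring oxygen. The changed group sits on C6, an atom whose two ring bonds to carbon both change. C6 takes no new bond; it stands next to C1, one end of C1-C3, and is separated from C7, one end of C7-C2, by C9. On the right-hand side the group sits on C6 as a carbon of the double bond C6-C9, next to the bridgehead C1.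

Neither the kind of energy nor the level changes: each number is an electronic reaction energy at B3LYP-D3(BJ)/def2-SVP; structures are not part of the comparison: reactants and products are the gas-phase ones in both media; two reaction energies within 1.0 kcal/mol of each other are too close to call; otherwise the more negative one is named as the lower; right-hand side less left-hand side, taken between the separate, relaxed molecules of the two sides: that is either member's reaction energy. For the reaction energy in the gas phase the calculation returns -44.7 kcal/mol for the methyl member and -45.4 kcal/mol for the trifluoromethyl member, 0.7 kcal/mol from each other: no lower member is named. In a conductor-like polarizable continuum model of acetonitrile the methyl member shows a reaction energy of -43.1 kcal/mol, the trifluoromethyl member one of -45.1 kcal/mol; the trifluoromethyl member's reaction energy is the lower of the two, by 2.0 kcal/mol. The difference, the trifluoromethyl member's reaction energy less the methyl member's, is what a formal exchange would cost or give: the trifluoromethyl member's reaction forwards together with the methyl member's backwards. From the gas phase to the conductor-like model of acetonitrile, +1.6 kcal/mol is the shift of the methyl member's reaction energy and +0.3 kcal/mol that of the trifluoromethyl member's; the difference was -0.7 kcal/mol and becomes -2.0 kcal/mol: a change of 1.3 kcal/mol. For this class the count runs over 533 pairs, which draw on 315 reactions: by size, reaction energies shift by 2.0 kcal/mol in the median and differences change by 0.5 kcal/mol; eight in ten differences change by no more than 0.9 kcal/mol; a lower member can be named in the gas phase in 414 pairs: in the conductor-like model of acetonitrile the same member is lower in 383, the other in none, and the call is too close in 31; this pair was itself counted. For one more pair from the class, the difference in the conductor-like model of acetonitrile can be put equal to the one in the gas phase, a rule that is off by 0.9 kcal/mol or less eight times out of ten; the ranking is kept in 383 of 414 ranked pairs; for a single reaction energy the median shift is 2.0 kcal/mol, two times the difference's 0.5 kcal/mol or more; the accuracy of the continuum model is not what these counts test. This pair: a change of 1.3 kcal/mol in the difference, outside the 0.9 kcal/mol that covers eight pairs in ten; the call is too close in the gas phase; in the conductor-like model of acetonitrile the lower reaction energy belongs to the trifluoromethyl member.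

How often such an estimate holds was counted on some computed cases of the class; for further cases it may hold less often.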